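The bonds to be made and broken are read from the reaction as drawn: `CC(=O)Oc1ccc([C:8]#[N+:1][S-:4])cc1.[CH:3]#[CH:9]>>CC(=O)Oc1ccc(-[c:8]2[n:1][s:4][cH:9][cH:3]2)cc1`. As drawn, from left to right, this step is a 1,3-dipolar cycloaddition of a nitrile sulfide to an alkyne. Two bonds have to be made, C8-C3 and S4-C9, and no bond is drawn as breaking outright. Two further bonds, C8-N1 and C3-C9, are triple bonds in the reactants as drawn, and each stands as a ring bond in the product. The nitrile sulfide is an unbranched chain of three atoms, C8, N1 and S4. C8 is bonded to a benzene ring and triple-bonded to N1. N1 carries a formal positive charge and is singly bonded to S4, which carries a formal negative charge and bears no further substituent. The chain has carbon at one end and sulfur at the other, and these two end atoms are the ones that acquire new partners. The benzene ring is para-disubstituted: opposite C8 stands the oxygen atom of an acetate ester, whose carbonyl carbon bears a methyl group. No bond of the benzene ring or of the ester group is among those that change. The partner is ethyne, two carbon atoms, C3 and C9, joined by a triple bond, each bearing one hydrogen and no other substituent. The two alkyne carbons differ by their labels alone: C3 is the atom that joins C8, and C9 is the atom that joins S4. The product holds a new five-membered isothiazole ring of C8, N1, S4, C9 and C3, closed by the two new bonds; C8 now bears the substituted benzene ring, C3 and C9 keep one hydrogen each, and S4 is bonded to N1 and C9. In this class two molecules meet at the saddle point; level, geometries and harmonic frequencies: B3LYP-D3(BJ)/def2-SVP; ideal gases, 298.15 K, 1 atm each; barriers count from the separated molecules. From electronic to Gibbs free energy a barrier adds three changes: zero-point energy, thermal enthalpy, and entropy times minus the temperature. 6.5 kcal/mol in electronic energy, 16.9 kcal/mol in free energy: a correction of +10.4 kcal/mol. By itself the entropy term is +10.4 kcal/mol: two molecules that moved freely are one unit at the saddle point, and that motion is now vibration. Four in five of 337 counted reactions of the class show a correction from +10.6 kcal/mol to +13.8 kcal/mol, median +12.0 kcal/mol; here it lies under that range. A margin of 1.8 kcal/mol around the electronic barrier plus 12.0 kcal/mol took in at least four in five of these reactions: keep it for a further reaction. For this reaction the sum is 18.5 kcal/mol, the computed barrier 16.9 kcal/mol: a gap of 1.6 kcal/mol, inside the margin; the margin is the longer of that range's two sides from the median, so a reaction beyond the end nearer the median can still lie inside it.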